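`C/[CH:8]=[CH:7]\[N:6](O)[CH:9]=O`

The nitrogen N6 of the reactant carries three groups as drawn: a hydroxyl group, a formyl group joined through its carbon C9, and a propenyl chain joined through C7: `C/[CH:8]=[CH:7]\[N:6](O)[CH:9]=O>>C[CH:8]([CH:9]=O)/[CH:7]=[N:6]\O`. A carbon-carbon bond forms, a carbon-nitrogen bond breaks, a carbon-nitrogen single bond becomes a double bond and a carbon-carbon double bond becomes a single bond: this step and the other members of its class, steps that start from one molecule, taken from two public data sets and computed anew, share this pattern of bonds. The class takes in which changing bonds share an atom and leaves out all else in a structure; in size the members go up to 10 non-hydrogen atoms. The reactant `C/[CH:8]=[CH:7]\[N:6](O)[CH:9]=O` is an open-chain formamide. C7 and C8 are the two carbons of the double bond in the chain; each bears one hydrogen, and C8 also bears the methyl group that ends the chain. C9 bears one hydrogen and a double bond to oxygen. Along the drawn chain of atoms C9, N6, C7, C8, the carbonyl carbon C9 stands three bonds from C8, the methyl-bearing alkene carbon, and it is C8 that takes the new bond, with C7 bonded to N6 on both sides of the reaction. N6-C9 breaks and C9-C8 forms, a new carbon-carbon bond. N6-C7 rises to a double bond and C7-C8 drops to a single bond. At the saddle point N6, C7, C8 and C9 form a ring of four atoms. The product `C[CH:8]([CH:9]=O)/[CH:7]=[N:6]\O` is an oxime with an aldehyde group on the neighbouring carbon: N6 now bears only C7 and the hydroxyl group, and C8 now bears one hydrogen, the methyl group, the formyl group and C7. In this class one molecule passes through the saddle point; its barriers here are measured from the minimum at the reactant end of the path, at B3LYP-D3(BJ)/def2-SVP, on that level's own geometries and harmonic frequencies, the gas ideal at 1 atm, 298.15 K. Zero-point energy, thermal enthalpy and entropy all change on the way up; the first two changes, and minus the temperature times the third, make the electronic barrier a free energy of activation. In free energy the barrier of this step reads 60.4 kcal/mol, in electronic energy 61.5 kcal/mol: they differ by the correction, -1.1 kcal/mol. Four in five of 194 counted steps of the class show a correction from -3.4 kcal/mol to -0.6 kcal/mol, median -1.7 kcal/mol; this step's correction lies inside that range. To estimate a further step of this class, take 1.7 kcal/mol off its electronic barrier and expect to be within 1.7 kcal/mol, as for at least four in five counted steps. For this step the median correction gives 59.8 kcal/mol, the computed barrier 60.4 kcal/mol: a gap of 0.6 kcal/mol, inside the margin.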